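`CC(=O)[N-:9][N+:4](C)=[CH2:5].N#CC[CH:2]=[CH2:8]`

On seeing the structures, the forecaster thought of a cycloaddition in which both new bonds would be made in one event. The forecaster reasoned that the acetyl group on N9 would draw the negative charge of that nitrogen toward the carbonyl oxygen, and it reasoned that N9 would therefore be a weakened nucleophile. The forecaster judged that C5 would be the electrophilic end of its molecule. On the alkene, the unsubstituted carbon C8 was expected to be the nucleophilic site, whereas the cyano group was expected to pull electron density away from C2. The forecaster concluded that donation from the alkene toward C5 would be the leading interaction. The carbon-carbon contact should then be the shorter of the two at the saddle point, and the nitrogen-carbon contact should be the long one. The forecaster argued that the alkene would be only weakly activated and that the acyl group would stabilise its reaction partner, so a barrier of middle height was expected. The forecaster inferred that a saddle point with both contacts still long would be an early one.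

The drawn structures fix the frame of the question. In the naming used from here on, partner A is `[CH2:5]=[N+:4](C)[N-:9]C(C)=O`, which bears N4, C5 and N9, and partner B is `[CH2:8]=[CH:2]CC#N`, which bears C2 and C8. The whole change is written as `CC(=O)[N-:9][N+:4](C)=[CH2:5].N#CC[CH:2]=[CH2:8]>>CC(=O)[N:9]1[N:4](C)[CH2:5][CH2:8][C@@H:2]1CC#N`. C5-C8 forms and N9-C2 forms, so a ring closes. The product `CC(=O)N1[C@@H](CC#N)CCN1C` holds a five-membered ring with two neighbouring nitrogen atoms, one bearing the acetyl group and the other the methyl group. The cyanomethyl group stands on the ring carbon next to the acetylated nitrogen. The saddle point that was located has the exo shape, and the path has a single stage.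

Geometry comes next. For the carbon-carbon contact the optimised saddle point shows a C5-C8 distance of 2.18 Å at the transition state, against a C5-C8 distance of 1.54 Å at the product end of the path. The blind forecast of 2.18 Å for C5-C8 at the transition state is exactly the calculated value and counts as a hit. The contact to nitrogen appears with an N9-C2 distance of 2.30 Å, and the closed ring has an N9-C2 distance of 1.47 Å at the product end of the path. On this second distance, the blind forecast of 2.48 Å for N9-C2 at the transition state is 0.18 Å longer than the calculated value.

How far have the bonds come at this point? A convention is needed for that: bond orders are Wiberg bond orders in the IAO basis and charges are IAO charges, at B3LYP-D3(BJ)/def2-SVP. By this count C5-C8 has made 38% of its change in bond order at the transition state, while N9-C2 has made 28% of its change in bond order. The two other bonds that change carry a bond order of 1.40 for C5-N4 and a bond order of 1.57 for C8-C2. In the calculation, on average the two forming bonds stand at 33% of their change in bond order. As to the place of the saddle point on the path, the blind forecast that the transition state would be early holds: the saddle point is early.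

The energies remain. Their convention is this: the level is ωB97X-D/def2-TZVP//B3LYP-D3(BJ)/def2-SVP in the gas phase and the energies are given in electronic energy, unless something else is named; a barrier is counted from the separated molecules. The cost of bending each molecule into its shape at the saddle point is split unevenly: the electronic distortion energy of partner A at B3LYP-D3(BJ)/def2-SVP in the gas phase, 14.4 kcal/mol, is larger than that of partner B, 7.5 kcal/mol. Against these costs stands an electronic interaction energy of -18.8 kcal/mol between the two distorted partners at the transition state at B3LYP-D3(BJ)/def2-SVP in the gas phase. The closure of the ring comes with a reaction energy of -51.7 kcal/mol in electronic energy between the separate, relaxed molecules of the two sides at ωB97X-D/def2-TZVP//B3LYP-D3(BJ)/def2-SVP in the gas phase. The height of the saddle point depends on the method applied to the fixed geometries: keeping the structures of the saddle point and of the minima on both sides as B3LYP-D3(BJ)/def2-SVP gave them, the barrier in electronic energy above the separated molecules in the gas phase is 3.2 kcal/mol at B3LYP-D3(BJ)/def2-SVP, 3.0 kcal/mol at B3LYP-D3(BJ)/6-31G(d), 5.5 kcal/mol at M06-2X/6-31G(d), 9.1 kcal/mol at M06-2X/def2-TZVP and 9.5 kcal/mol at ωB97X-D/def2-TZVP. Concerning that height, the blind forecast of 19.5 kcal/mol for the barrier in electronic energy above the separated molecules at ωB97X-D/def2-TZVP//B3LYP-D3(BJ)/def2-SVP in the gas phase lies 10.0 kcal/mol over the calculated value.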